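Here is the step, read from the far end of the drawing: `[CoH:4]<-1(<-[CH:3](C[C@H]2[C@H](n3ccc(=O)[nH]c3=O)O[C@@H]([C@H]2O)CO)=[CH2:1]1)(<-[C-]#[O+])(<-[P:5](C)(C)C)<-[C-]#[O+]>>[Co:4](<-[C-]#[O+])(<-[P:5](C)(C)C)(<-[C-]#[O+])[C@H:3](C[C@H]1[C@@H](O[C@@H]([C@H]1O)CO)n1c([nH]c(cc1)=O)=O)[CH3:1]`. A uracil ring joins through nitrogen to a five-membered sugar ring with a hydroxyl and a hydroxymethyl group, and a methylene link on that sugar runs to C3. C3 and C1 form the alkene held side-on by Co4, which also holds H4. At the start Co4 carries trimethylphosphine and two carbon monoxide ligands. On Co4, P5 starts opposite H4. What happens here is an insertion of an alkene into a cobalt-hydrogen bond that gives the branched alkyl. C1-H4 forms while Co4-H4 and Co4-C1 turn into an agostic contact. The source of the structures and energies is a neural network potential named OrbMol v2; OrbMol v2 was fitted to ωB97M-V/def2-TZVPD, and a small network taught at that level on similar steps corrected energies and geometries alike. At the start the alkene lies across the line from Co4 to H4, so its turn is part of the climb. All three points were computed with paired spins, as a singlet, and one arrangement of the ligands was computed.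

The forecaster had the drawing, the kind of step, the method and a note on the starting form, and no number. The forecaster reckoned that bringing the alkene round would cost some of the electron density cobalt gave back to it, though the carbonyls already competed for that density and the alkene held only moderately. The phosphine, a strong donor, made the hydride electron-rich and mobile, and hydrogen moves easily on first-row metals, so the forecaster looked for a modest barrier. The nucleoside substituent was thought to add only a little crowding as C3 took up its bond to the metal, as it sat remotely. The saddle point was pictured as early to central, a tight triangle of metal and the two transferring partners, with the metal-hydrogen bond stretched only slightly. The product was taken to be an unsaturated secondary alkyl, probably eased by a weak agostic contact. New bonds to carbon replaced a metal-hydrogen bond and the pi bond, but unsaturation and branching offset much of that gain, so the forecaster judged the step roughly thermoneutral and slightly downhill.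

Gas-phase electronic energy is meant, measured from the starting form. The computation finds a climb of 8.6 kcal/mol to the saddle point. The barrier belongs to a single starting conformer. On the barrier the forecaster offered 12.0 kcal/mol, which is 3.4 kcal/mol too high. Zero-point energy is not part of the electronic energies, and a hydrogen moves in this step. The second minimum sits 2.3 kcal/mol above the first. For the end minus the start the forecast stood at -2.0 kcal/mol, 4.3 kcal/mol too low. The product form then faces 6.3 kcal/mol for the reverse step.

C1-H4 is 1.63 Å at the transition state and 1.17 Å in the product form. On C1-H4 in the transition state the forecaster named 1.70 Å, which is 0.07 Å too long. At the saddle point Co4-H4 comes to 1.49 Å; it is 1.46 Å in the reactant form and 1.73 Å in the product form. On Co4-H4 at the transition state the forecaster gave 1.52 Å, which is 0.03 Å too long. Co4-C1 measures 2.10 Å at the saddle, against 2.05 Å in the reactant form and 2.19 Å in the product form. The drawing leaves it out, but at the end H4 and C1 are still held by Co4, an agostic contact. In the reactant form C3-C1 is 1.40 Å, at the saddle point 1.40 Å, in the product form 1.50 Å. Co4-C3 is 2.08 Å at the saddle and 1.96 Å in the product form. Co4-P5 reads 2.17 Å at the transition state, against 2.22 Å in the reactant form and 2.20 Å in the product form. At the transition state the angle C3-Co4-H4 comes to 88°. At the saddle point the angle Co4-H4-C1 comes to 85°. Which carbon ends on cobalt was set by the drawing and not found by the calculation.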